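`O=[C:1](Nc1ccc(Cl)cc1)[C@:5]1([CH3:2])[CH2:4][CH2:6][CH2:10][N:3]([C:9](c2cccc(-c3ccco3)c2)=[O:7])[CH2:8]1`

A: Watch the ring C5, C8, N3, C10, C6, C4 in this molecule: `O=[C:1](Nc1ccc(Cl)cc1)[C@:5]1([CH3:2])[CH2:4][CH2:6][CH2:10][N:3]([C:9](c2cccc(-c3ccco3)c2)=[O:7])[CH2:8]1`

B: C5 carries methyl C2 and the anilide carbonyl C1, and N3 carries the carbonyl C9 of a benzoyl group with a furan ring. No bond forms or breaks: this is a piperidine ring leaving its chair.

A: What produced the calculated results?

B: The neural network potential OrbMol v2 gave both energies and geometries.

A: How do the groups on C5 stand at the start?

B: In the chair, C2 on C5 is equatorial and C1 on C5 is axial. The path starts from this chair, which need not be the lower one.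

A: The forecaster, shown only the drawing and the motion, began from N3, whose lone pair it took as delocalised into the C9-O7 carbonyl, leaving a flattened region that removed some torsional strain and brought the crest a little below that of a plain carbon ring. It then weighed quaternary C5, judging that eclipsing around C5-C4 and C5-C8 cost extra as both heavy groups passed their neighbours. It let these effects roughly cancel and settled on a barrier a little under that of the plain ring. For the end point it reasoned that axial C1 suffered contacts with hydrogens across the ring, that a twist form could splay C1 outward while methyl C2 moved to a flanking position, and that the flattened N3 eased the penalty further, which placed the end somewhat under a plain ring's twist-boat. It also pictured the hydrogen on the anilide nitrogen reaching O7 in the gas phase, a contact that axial C1 was well placed to make in the chair, that the motion strained at the crest, and that the twist form probably kept. It treated the furan and chlorophenyl rings as spectators, allowing only a small twist of the amide.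

B: The ring sets out as a chair and finishes as a boat-like form. The ring's puckering amplitude moves from 0.57 Å through 0.55 Å in the transition state to 0.74 Å. The total of the bond angles around N3 goes from about 355° in the chair to 359° at the transition state and to about 360° in the boat-like form. The departure from flat about N3-C9 is about 15° in the transition structure.

A: What did the crest cost?

B: The measure is gas-phase electronic energy, from the first minimum, save where noted. The path begins with a climb of 7.0 kcal/mol in electronic energy to the saddle point. The barrier rests on one starting conformer. The same crest carries a free energy barrier of 7.3 kcal/mol at 298 K (Grimme's treatment of low modes).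

A: How did the forecast fare on the crest?

B: The guess of 9.5 kcal/mol for the barrier in electronic energy was 2.5 kcal/mol too high.

A: And at the end of the path?

B: Counted from the start, the final form is 3.5 kcal/mol higher in electronic energy. In free energy at 298 K the end lies at 3.5 kcal/mol against the start. The boat-like form keeps a return barrier of 3.5 kcal/mol in electronic energy. For the end minus the start in electronic energy the guess came to 4.0 kcal/mol, 0.5 kcal/mol too high.

A: What was the calculation trained on?

B: The potential was trained to match ωB97M-V with def2-TZVPD.

A: What lies past the boat-like form?

B: The step stops before the inverted chair, which was left out.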